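Let us read the drawing first, `COB(OC)[C@H]1C[C@@H:4]2[N:2]=[N:7][C@H:9]1[CH:3]=[N:6]2>>COB(OC)[C@H]1C[CH:4]=[N:6][CH:3]=[CH:9]1.[N:7]#[N:2]`, and see what sits beside the reacting atoms. On the left, C9 stands next to C3, the carbon of the imine link, and next to the ring carbon that bears the dimethoxyboryl group. C4 stands next to N6, the nitrogen of that same imine link, and next to a methylene group. N2 and N7, joined by a double bond, bridge C4 and C9. As drawn, C9-N7 and N2-C4 break, C9-C3 and C4-N6 rise to double bonds, N2-N7 rises to a triple bond, and N6-C3 drops to a single bond, while N2 and N7 leave as dinitrogen. As drawn, from left to right, this step is a retro-Diels-Alder loss of dinitrogen from the bicyclic adduct of an azine and an alkene.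

What should we make of this from the structures alone? The forecaster reasoned that losing dinitrogen should be strongly downhill. It reasoned that the unsaturation already in the ring would conjugate with the new double bonds (a mistake, since N6-C3 becomes single and the new double bonds conjugate only with each other), and that the transition state should therefore come early. The forecaster thought C9-N7 would stretch ahead of N2-C4. It argued that electron density developing at C9 would spread over the neighbouring imine. It reasoned that the lone pair on N6 would give C4 less help. The two breaking bonds were still expected to go in one continuous motion, with no intermediate along the way. The forecaster judged the height of the climb from that same picture of a bridge leaving a conjugated ring behind.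

Now we walk the path, and we fix our terms first. Unless something else is named, barriers are counted from the minimum at the reactant end of the path and given in electronic energy, in the gas phase, at B3LYP-D3(BJ)/def2-SVP. The bond orders are of Wiberg's kind, in the IAO basis.

Where does the transition state lie? The transition state lies at 28% of the stretch of the path in which the bonds change. For C9-N7 and N2-C4, 28% into the stretch of the path in which the bonds change, the electronic energy at B3LYP-D3(BJ)/def2-SVP in the gas phase stands at 7.7 kcal/mol above the minimum at the reactant end of the path; C9-N7 is 1.87 Å long (bond order 0.55), N2-C4 is 1.78 Å long (0.60).

How far have the two breaking bonds come at that point? The blind forecast that the transition state would be early holds: early or late is judged here by the bond orders: on average the two breaking bonds have come 39% of their way at the transition state (early under 40%, late over 60%), which makes it early; the place on the way, in per cent of the stretch, is a second measure.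

Do C9-N7 and N2-C4 change together or one after the other? The blind forecast that C9-N7 would change before N2-C4 along the path has the numbers leaning in its favour: they put C9-N7 ahead, though not by enough on every measure for a firm call.

The forecast that the path would run in one stage holds: along the path the bonds change in one stage.

Let us write the height of the climb on the board. The calculation puts it at an 11.3 kcal/mol barrier in electronic energy above the minimum at the reactant end of the path at ωB97M-V/def2-TZVP//B3LYP-D3(BJ)/def2-SVP in the gas phase. Along the path itself we meet a 7.7 kcal/mol barrier in electronic energy above the minimum at the reactant end of the path at B3LYP-D3(BJ)/def2-SVP in the gas phase. The blind forecast of 24.0 kcal/mol for the barrier in electronic energy above the minimum at the reactant end of the path at B3LYP-D3(BJ)/def2-SVP in the gas phase lies 16.3 kcal/mol over the calculated value.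

Next we return to C9-N7 and N2-C4: 75% into the stretch of the path in which the bonds change, the electronic energy at B3LYP-D3(BJ)/def2-SVP in the gas phase stands at 12.5 kcal/mol below the minimum at the reactant end of the path; C9-N7 is 2.32 Å long (bond order 0.11), N2-C4 is 2.26 Å long (0.12). The path goes on beyond the point at 75% of that stretch: the energy there is still 20.0 kcal/mol above the minimum at the product end of the path. For the whole step we find a -32.5 kcal/mol reaction energy in electronic energy between the minima at the two ends of the path at B3LYP-D3(BJ)/def2-SVP in the gas phase.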